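In the reaction as drawn, `n1c(C(N2[C@@H](CC3(CC3)C2)CNc2[cH:5][c:4](C(F)(F)F)ccn2)=O)c(ccc1C)-c1ncccn1.[CH3:2]>>c1ccnc(-c2c(nc(cc2)C)C(N2CC3(C[C@H]2CN[C]2N=CC=[C:4]([C@@H:5]2[CH3:2])C(F)(F)F)CC3)=O)n1`, the reacting ring atom C5 carries one hydrogen. Its neighbour C4 bears the trifluoromethyl group. Its other neighbour is the ring carbon that bears the amine nitrogen of the side chain, and that same carbon is bonded to the ring nitrogen. The partner is the methyl radical, `[CH3:2]`, whose carbon is C2.

The step is an attack of a small carbon radical at a ring carbon of a six-membered aromatic ring.

One bond forms, C5-C2, and none breaks as drawn. C5 keeps its hydrogen, so in the product it has four single bonds. C5-C4 becomes a single bond in the product, and the drawing places the unpaired electron on the ring carbon that bears the amine nitrogen.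

How close do C5 and C2 stand at the saddle point? What does the ring bond C5-C4 look like in that picture, set beside the two sides of the reaction?

The calculation yields C5-C2 of length 2.24 Å at the transition state, alongside a C5-C4 distance of 1.40 Å in the transition structure. The same ring bond appears with C5-C4 measuring 1.38 Å at the path's reactant end. The new bond and the ring bond then appear with C5-C2 of length 1.55 Å at the path's end and a C5-C4 distance of 1.50 Å in the path's last minimum.

How high is the climb to that transition state, and where does the step finish? For the energies, the zero is the separate molecules, with gas-phase electronic energy. The source of both energies and geometries is a neural network potential named OrbMol v2. Adding the methyl radical to C5 meets a barrier that comes to 5.0 kcal/mol. The step as a whole shows a reaction energy of -23.7 kcal/mol between the separated, relaxed molecules of both sides. The path was traced from a single initial conformer. The potential approximates ωB97M-V/def2-TZVPD. A correction fitted to DFT on related steps raised the energy of the separated reactants by four tenths of a kcal/mol.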